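`N#C[C@H:7]1[C:9](=O)[CH:6]=[C:2]1c1ccccn1`

Which bonds among C7, C9, C6 and C2 have to be made and broken in the step `N#C[C@H:7]1[C:9](=O)[CH:6]=[C:2]1c1ccccn1>>N#C/[CH:7]=[C:2](/c1ccccn1)[CH:6]=[C:9]=O`? The step drawn here, read from left to right, is an electrocyclic ring opening of a cyclobutenone to a vinylketene.

One bond between carbon atoms breaks, C9-C7, and no new connection between atoms forms; the three other changes are changes of bond order. The reactant `N#C[C@H:7]1[C:9](=O)[CH:6]=[C:2]1c1ccccn1` has a ring of four carbon atoms, running C7, C9, C6, C2 and back to C7. C9 is the ketone carbon: it holds a doubly bonded oxygen and has C7 and C6 as its ring neighbours. C7 is the one saturated ring atom and a stereocentre as drawn, and it carries a hydrogen and the cyano group. C6 carries a hydrogen and shares the ring's double bond with C2. C2 carries a pyridine ring, attached through the carbon next to that ring's nitrogen, and has a single bond to C7.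

C9-C7 breaks, and the ring opens. C9-C6 rises to a double bond, C2-C7 rises to a double bond, and C6-C2 drops to a single bond. The carbon-oxygen double bond at C9, the cyano group and the pyridine ring appear on neither side of this list of changes.

The product `N#C/[CH:7]=[C:2](\[CH:6]=[C:9]=O)c1ccccn1` is an open chain with two new double bonds. C9 now bears just C6 and the oxygen, as the central carbon of the ketene unit. C7 has lost its stereocentre and is now an alkene carbon, drawn with its cyano group trans to the pyridine ring on C2.

Both barriers are electronic energies in the gas phase, counted from the minimum at the reactant end of the path, on geometries from B3LYP-D3(BJ)/def2-SVP. 22.5 kcal/mol at B3LYP/def2-SVP, 21.8 kcal/mol at B3LYP-D3(BJ)/def2-SVP: this step's barrier moves by -0.7 kcal/mol between the two. Eight of ten of the 91 steps of its class computed alike show a move between -1.0 kcal/mol and -0.3 kcal/mol, with a median of -0.6 kcal/mol: this step lies inside that span. What to allow for on a next step of this class computed alike: 0.4 kcal/mol around the barrier at B3LYP/def2-SVP with the class's median added, as in eight of ten or more of these steps. For this step the sum is 21.9 kcal/mol and the barrier at B3LYP-D3(BJ)/def2-SVP 21.8 kcal/mol: 0.1 kcal/mol apart, within the allowance.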